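What can be read off the drawings before any number is asked for? The allene `C=[C:3]=[CH2:4]` has a central carbon, C3, joined by double bonds to two methylene ends, and C4 is one of those ends. Its partner `C[O:6][C:9](=O)N(C)N` has a carbonyl carbon, C9, that bears the carbonyl oxygen, a nitrogen carrying a methyl group and an amino group, and the methoxy oxygen O6. In the product `C=[C:3]([CH2:4][C:9](=O)N(C)N)[O:6]C` the methoxy group sits on C3 and the acyl carbon on C4. So C3-O6 forms, C4-C9 forms, and C9-O6 breaks. The bond C4-C3 drops to a single bond. The four reacting atoms make a ring of four atoms at the transition state.

What would one expect from these structures alone? The forecaster reasoned that the lone pairs on O6 should attack the central allene carbon as the opening move. It reasoned that this attack would loosen the ester bond, since the neighbouring nitrogen could support the acyl carbon as it departs. The forecaster expected the terminal carbon to close onto C9 only afterwards, so that oxygen attack and acyl transfer would make two stages across one saddle. The saddle itself was expected to lie midway along the bond changes. The forecaster thought that a four-centre geometry and the loss of an ester bond should make the barrier high, and it named a value for it.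

A sceptic needs conventions before numbers. On the energies: barriers are counted from the complex of the two partners; unless something else is named they are given in electronic energy, in the gas phase, at B3LYP-D3(BJ)/def2-SVP. On how a bond is judged, the bond orders are of Wiberg's kind, in the IAO basis.

Where do the four atoms stand at the start of the stretch, and what has been paid by then? In the calculation, at 3% of the stretch of the path in which the bonds change the electronic energy at B3LYP-D3(BJ)/def2-SVP in the gas phase is 31.2 kcal/mol above the complex of the two partners, with C4-C9 at 2.63 Å (bond order 0.01), C3-O6 at 2.05 Å (0.11), C9-O6 at 1.38 Å (0.96).

The next thing to know is where the top lies and how the same three bonds look there. The computed path answers that at 34% of that stretch the energy is 59.7 kcal/mol, with C4-C9 at 2.32 Å (bond order 0.22), C3-O6 at 1.58 Å (0.66), C9-O6 at 1.57 Å (0.65).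

How high is that top, stated as a barrier? The optimised saddle point corresponds to a barrier of 59.7 kcal/mol in electronic energy above the complex of the two partners at B3LYP-D3(BJ)/def2-SVP in the gas phase. A second treatment on the same geometry yields a barrier of 61.8 kcal/mol in electronic energy above the complex of the two partners at ωB97M-V/def2-TZVP//B3LYP-D3(BJ)/def2-SVP in the gas phase.

Now each forecast can be held against the calculation. On the height: the blind forecast of 45.0 kcal/mol for the barrier in electronic energy above the complex of the two partners at B3LYP-D3(BJ)/def2-SVP in the gas phase lies 14.7 kcal/mol under the calculated value. As to where the saddle lies, the blind forecast that the transition state would be central holds: judged by how far the bond changes have come, the transition state is central. The forecast that the path would run in two stages does not hold: along the path the bonds change in one stage. Turning to the sequence of the two new bonds, the forecast that C3-O6 would change before C4-C9 along the path has the numbers leaning in its favour: they put C3-O6 ahead, though not by enough on every measure for a firm call.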